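`N#Cc1ccc([C:3]2=[CH:4][CH2:7][C:8](=O)[O:6][CH2:5]2)cc1`

Two bonds have to break in this step: C7-C8 and C5-O6. No bond forms between atoms that were apart. The rest is a reshuffling of bonds already there: C7-C4 rises to a double bond, C3-C5 rises to a double bond, O6-C8 rises to a double bond, and C4-C3 drops to a single bond.

Look at what that does to the starting material, `N#Cc1ccc([C:3]2=[CH:4][CH2:7][C:8](=O)[O:6][CH2:5]2)cc1`. It is a six-membered ring ester, with the ring running C3, C4, C7, C8, O6, C5 and back to C3. A benzene ring carrying a cyano group sits on C3. C8 leaves with O6 and its carbonyl oxygen as `O=C=O`, which is carbon dioxide. The four carbons C3, C4, C5 and C7 stay behind in `[CH2:7]=[CH:4][C:3](=[CH2:5])c1ccc(C#N)cc1`, with the benzene ring still on C3.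

The saddle point and the minima on both sides were optimised at B3LYP-D3(BJ)/def2-SVP in the gas phase. Every other level here is a single point on those geometries. A practical chemist has plain questions. How high is the barrier for this loss of carbon dioxide? How far does that figure differ from level to level? And what happens to the reaction energy?

Barriers are counted from the reactant at its lowest located minimum; unless something else is named they are given in electronic energy, in the gas phase, at B3LYP-D3(BJ)/def2-SVP. The starting figure, from the level of the optimisation, is a barrier of 41.3 kcal/mol in electronic energy above the reactant at its lowest located minimum at B3LYP-D3(BJ)/def2-SVP in the gas phase. Staying with that basis set, the neighbouring level shows a barrier of 42.1 kcal/mol in electronic energy above the reactant at its lowest located minimum at B3LYP/def2-SVP//B3LYP-D3(BJ)/def2-SVP in the gas phase. Another basis set brings a barrier of 40.0 kcal/mol in electronic energy above the reactant at its lowest located minimum at B3LYP-D3(BJ)/6-31G(d)//B3LYP-D3(BJ)/def2-SVP in the gas phase. A further one brings a barrier of 38.1 kcal/mol in electronic energy above the reactant at its lowest located minimum at B3LYP-D3(BJ)/def2-TZVP//B3LYP-D3(BJ)/def2-SVP in the gas phase. A second functional enters next, and the step carries a barrier of 48.8 kcal/mol in electronic energy above the reactant at its lowest located minimum at ωB97X-D/def2-SVP//B3LYP-D3(BJ)/def2-SVP in the gas phase. The last of the set is a barrier of 45.7 kcal/mol in electronic energy above the reactant at its lowest located minimum at ωB97X-D/def2-TZVP//B3LYP-D3(BJ)/def2-SVP in the gas phase.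

Now the two sides of the reaction, the ring ester against the two separate products. In the same order, the step begins with a 2.8 kcal/mol reaction energy in electronic energy between the separate, relaxed molecules of the two sides at B3LYP-D3(BJ)/def2-SVP in the gas phase. Beside it stands a -0.8 kcal/mol reaction energy in electronic energy between the separate, relaxed molecules of the two sides at B3LYP/def2-SVP//B3LYP-D3(BJ)/def2-SVP in the gas phase. Next comes a 3.5 kcal/mol reaction energy in electronic energy between the separate, relaxed molecules of the two sides at B3LYP-D3(BJ)/6-31G(d)//B3LYP-D3(BJ)/def2-SVP in the gas phase, and then a -3.8 kcal/mol reaction energy in electronic energy between the separate, relaxed molecules of the two sides at B3LYP-D3(BJ)/def2-TZVP//B3LYP-D3(BJ)/def2-SVP in the gas phase. The second functional gives a 6.0 kcal/mol reaction energy in electronic energy between the separate, relaxed molecules of the two sides at ωB97X-D/def2-SVP//B3LYP-D3(BJ)/def2-SVP in the gas phase. Its last entry is a -0.1 kcal/mol reaction energy in electronic energy between the separate, relaxed molecules of the two sides at ωB97X-D/def2-TZVP//B3LYP-D3(BJ)/def2-SVP in the gas phase.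

Back to the barrier, with each level set against the one that found the geometry. At B3LYP-D3(BJ)/def2-SVP, in electronic energy, the D3(BJ) dispersion term moves the barrier, counted from the reactant at its lowest located minimum, by 0.8 kcal/mol, which counts as about the same. Changing the basis set comes next: going from B3LYP-D3(BJ)/def2-SVP to B3LYP-D3(BJ)/6-31G(d)//B3LYP-D3(BJ)/def2-SVP, in electronic energy in the gas phase, lowers the barrier, counted from the reactant at its lowest located minimum, by 1.3 kcal/mol. For the further basis set, going from B3LYP-D3(BJ)/def2-SVP to B3LYP-D3(BJ)/def2-TZVP//B3LYP-D3(BJ)/def2-SVP, in electronic energy in the gas phase, lowers the barrier, counted from the reactant at its lowest located minimum, by 3.2 kcal/mol. With the second functional, going from B3LYP-D3(BJ)/def2-SVP to ωB97X-D/def2-SVP//B3LYP-D3(BJ)/def2-SVP, in electronic energy in the gas phase, raises the barrier, counted from the reactant at its lowest located minimum, by 7.5 kcal/mol. And finally, going from B3LYP-D3(BJ)/def2-SVP to ωB97X-D/def2-TZVP//B3LYP-D3(BJ)/def2-SVP, in electronic energy in the gas phase, raises the barrier, counted from the reactant at its lowest located minimum, by 4.3 kcal/mol.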